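Which bonds have to be made and broken in `CC(=O)/[CH:2]=[N+:7](\C)[CH2-:8].C[Se][CH:9]=[CH2:4]>>C[Se][C@H:9]1[CH2:8][N:7](C)[C@H:2](C(C)=O)[CH2:4]1`?

As drawn, from left to right, this step is a 1,3-dipolar cycloaddition of an azomethine ylide to an alkene.

Two bonds have to be made, C2-C4 and C8-C9, and each new bond joins an end of the ylide to an end of the alkene. Start on the left of the arrow with the ylide, an open chain of three atoms: C2, N7 and C8. C2 carries an acetyl group and is joined to N7 by a double bond. N7 carries a methyl group and the formal positive charge, and C8, a methylene end, has the formal negative charge. The second molecule is an alkene with a methylseleno group on C9, and C4 is its methylene end. The acetyl-bearing carbon therefore bonds to the unsubstituted end of the alkene, and the selenium-bearing carbon bonds to the methylene end of the ylide.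

On the right of the arrow stands one neutral molecule, a saturated ring of five atoms, one of them nitrogen. No bond breaks outright. What is lost is the double-bond character of two bonds: C4-C9 drops to a single bond, and so does the carbon-nitrogen double bond at C2. The formal charges on N7 and C8 are gone. C2 and C9 are stereocentres on the product side, each drawn with a defined configuration.

Geometries, harmonic frequencies and energies are all computed at B3LYP-D3(BJ)/def2-SVP in the gas phase; in this class two molecules become one; each reaction energy is the difference between the separate, relaxed molecules of the two sides: what the product side has, less what the reactant side has; 298.15 K, every species an ideal gas at 1 atm. The electronic reaction energy of this step, -52.3 kcal/mol, becomes -35.3 kcal/mol in free energy: the correction amounts to +17.0 kcal/mol. Two molecules end as one, so free motion has turned into vibration: the entropy term alone comes to +13.4 kcal/mol; zero-point energy and thermal enthalpy make up the other +3.6 kcal/mol of the correction. Over all 22,021 computed steps in which two molecules become one, whatever their class, none larger than 28 non-hydrogen atoms, +18.1 kcal/mol is the median correction, and from +16.1 kcal/mol to +19.7 kcal/mol lie four in five; for a step whose class is not counted, that gives: electronic reaction energy plus 18.1 kcal/mol, margin 2.0 kcal/mol. That count is mostly of cycloadditions, though, and a whole class of any kind can lie outside its margin, often at about 15 kcal/mol. In this one class 449 steps are counted: median correction +18.7 kcal/mol, four fifths of them between +17.6 kcal/mol and +19.7 kcal/mol; this step lies under that range. On a further step of the class the estimate of the reaction energy in free energy is its electronic reaction energy plus 18.7 kcal/mol, give or take 1.1 kcal/mol, that range's farthest reach from its median; both margins are on the correction between the two kinds of energy, neither on the level's own error. On this step the coarser rule gives -34.2 kcal/mol against -35.3 kcal/mol computed: 1.1 kcal/mol apart, inside the coarser rule's margin of 2.0 kcal/mol. The class's rule yields -52.3 kcal/mol plus 18.7 kcal/mol, that is -33.6 kcal/mol, and leaves 1.7 kcal/mol to the computed -35.3 kcal/mol: outside the class's margin of 1.1 kcal/mol; here the coarser rule comes nearer. With the geometries unchanged, a better level, ωB97M-V/def2-TZVP, gives this step an electronic reaction energy of -60.2 kcal/mol.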